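What exactly is the number people call the barrier of this step?

Let us begin with the drawing and leave the energies aside for a moment. The step as drawn is `C/[N+:3]([O-:8])=[CH:7]/c1ccccc1F.C/[CH:9]=[CH:4]/C=O>>C[N:3]1[O:8][C@@H:9](C)[C@H:4](C=O)[C@H:7]1c1ccccc1F`. In the left-hand molecule, N3 bears a methyl group and O8, and C7 carries a hydrogen and an ortho-fluorophenyl group. In the other molecule, C4 carries a formyl group and C9 carries a methyl group. C7-C4 forms and O8-C9 forms, so a ring of five atoms closes through N3, O8, C9, C4 and C7. C7-N3 and C4-C9 each drop to a single bond.

The step drawn here, read from left to right, is a 1,3-dipolar cycloaddition of a nitrone to an alkene.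

The saddle point we are discussing is endo, with the formyl group s-cis to the reacting C4-C9 double bond. Take now what the forecaster thought from the structures alone. The forecaster reasoned that the groups on C7, C4 and C9 would cost some distortion at the forming bonds. The barrier should carry that cost. The forecaster expected a strongly exothermic reaction, since two pi bonds would be traded for two sigma bonds in the new ring.

To place a number, we must name our terms. What follows is electronic energy at ωB97M-V/def2-TZVP on geometries from B3LYP-D3(BJ)/def2-SVP in the gas phase, with each barrier counted from the separated molecules, wherever nothing else is named. On that footing the calculation arrives at a barrier of 8.2 kcal/mol above the separated molecules, in electronic energy at ωB97M-V/def2-TZVP//B3LYP-D3(BJ)/def2-SVP in the gas phase. The blind forecast of 14.0 kcal/mol for the barrier in electronic energy above the separated molecules at ωB97M-V/def2-TZVP//B3LYP-D3(BJ)/def2-SVP in the gas phase lies 5.8 kcal/mol over the calculated value.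

That bare electronic energy is our starting point, and each further kind of energy is a new answer to your question. Zero-point energy comes next, with a barrier of 9.7 kcal/mol above the separated molecules, in electronic energy with zero-point energy at ωB97M-V/def2-TZVP//B3LYP-D3(BJ)/def2-SVP in the gas phase. For enthalpy the calculation has a barrier of 9.1 kcal/mol above the separated molecules, in enthalpy at ωB97M-V/def2-TZVP//B3LYP-D3(BJ)/def2-SVP in the gas phase.

The free energy of activation is the free energy difference between the saddle point and the starting molecules in their standard state, the quantity that enters the rate constant. The harmonic treatment comes out as a barrier of 23.1 kcal/mol above the separated molecules, in free energy (harmonic, 1 atm) at ωB97M-V/def2-TZVP//B3LYP-D3(BJ)/def2-SVP in the gas phase. Treating the low modes after Grimme, at the same standard state, brings a barrier of 23.8 kcal/mol above the separated molecules, in free energy (low modes after Grimme, 1 atm) at ωB97M-V/def2-TZVP//B3LYP-D3(BJ)/def2-SVP in the gas phase. With the harmonic treatment and the other standard state, one reaches a barrier of 21.2 kcal/mol above the separated molecules, in free energy (harmonic, 1 M) at ωB97M-V/def2-TZVP//B3LYP-D3(BJ)/def2-SVP in the gas phase. The low modes after Grimme at that standard state give a barrier of 21.9 kcal/mol above the separated molecules, in free energy (low modes after Grimme, 1 M) at ωB97M-V/def2-TZVP//B3LYP-D3(BJ)/def2-SVP in the gas phase.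

Now keep the geometries and vary only the level. The barrier in electronic energy above the separated molecules in the gas phase, always with the saddle point and the minima on both sides as optimised at B3LYP-D3(BJ)/def2-SVP, comes to 4.3 kcal/mol at B3LYP-D3(BJ)/def2-SVP, 3.9 kcal/mol at M06-2X/6-31G(d), 9.3 kcal/mol at ωB97X-D/6-311+G(d,p), 5.2 kcal/mol at ωB97X-D/def2-SVP and 8.2 kcal/mol at ωB97M-V/def2-TZVP. Against the geometry's own level, in electronic energy in the gas phase, the change from B3LYP-D3(BJ)/def2-SVP to M06-2X/6-31G(d)//B3LYP-D3(BJ)/def2-SVP moves the barrier, counted from the separated molecules, by 0.4 kcal/mol: the two values count as about the same. In electronic energy in the gas phase, the change from B3LYP-D3(BJ)/def2-SVP to ωB97X-D/def2-SVP//B3LYP-D3(BJ)/def2-SVP moves the barrier, counted from the separated molecules, by 0.9 kcal/mol: the two values count as about the same. In electronic energy in the gas phase, the change from B3LYP-D3(BJ)/def2-SVP to ωB97X-D/6-311+G(d,p)//B3LYP-D3(BJ)/def2-SVP raises the barrier, counted from the separated molecules, by 5.0 kcal/mol.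

Last comes where the step leads. The path ends with a reaction energy that comes to -10.6 kcal/mol between the minima at the two ends of the path, in electronic energy at B3LYP-D3(BJ)/def2-SVP in the gas phase. The step carries a reaction energy that comes to -21.0 kcal/mol between the minima at the two ends of the path, in electronic energy at ωB97M-V/def2-TZVP//B3LYP-D3(BJ)/def2-SVP in the gas phase. The partners show a reaction energy that comes to -28.0 kcal/mol between the separate, relaxed molecules of the two sides, in electronic energy at ωB97M-V/def2-TZVP//B3LYP-D3(BJ)/def2-SVP in the gas phase. The blind forecast of -26.0 kcal/mol for the reaction energy in electronic energy between the separate, relaxed molecules of the two sides at ωB97M-V/def2-TZVP//B3LYP-D3(BJ)/def2-SVP in the gas phase lies 2.0 kcal/mol over the calculated value and counts as a hit.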